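`COC(=O)[C@@:1]12[C@@H](SC)C[C@@H:7]([CH:5]=[CH:3]1)[O:4][C:6]2=O`

C1-C6 and C7-O4 are the two bonds that have to break in `COC(=O)[C@@:1]12[C@@H](SC)C[C@@H:7]([CH:5]=[CH:3]1)[O:4][C:6]2=O>>COC(=O)[C:1]1=[CH:3][CH:5]=[CH:7]C[C@@H]1SC.O=[C:6]=[O:4]`, and no bond has to form between atoms that are apart on the left.

As drawn, from left to right, this step is a retro-Diels-Alder loss of carbon dioxide from the bicyclic adduct of a 2-pyrone and an alkene.

The left side holds one molecule, a bridged cyclic ester. C1 and C7 are its bridgeheads, and three bridges of two atoms each join them. In one bridge, C3 and C5 are linked by a double bond. In the second, O4 and C6 make up the ester link, with C6 also carrying a carbonyl oxygen. The third bridge consists of a methylene carbon, bonded to C7, and a carbon bearing a methylthio group, bonded to C1. C1 has a methyl ester group as its fourth substituent, and C7 has one hydrogen.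

The right side holds two molecules. The small one is carbon dioxide, made up of C6, O4 and the carbonyl oxygen of C6. Here O4-C6 rises to a double bond. The large one is a six-membered carbocycle with two ring double bonds, a cyclohexadiene. In this ring, C1-C3 rises to a double bond, C5-C7 rises to a double bond, and C3-C5 drops to a single bond. The diene runs from C1 to C7, and the ester carbon is attached at its C1 end.

Electronic energies in the gas phase are used throughout; a reaction energy is the difference between the separate, relaxed molecules of the two sides; the geometries come from B3LYP-D3(BJ)/def2-SVP and stay the same at both levels.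

For this step the calculation gives a reaction energy of -10.9 kcal/mol at B3LYP-D3(BJ)/def2-SVP and of -7.7 kcal/mol at ωB97M-V/def2-TZVP: the reaction energy shifts by +3.2 kcal/mol.

Among the 384 steps counted for this class, the median shift is +1.5 kcal/mol, with eight of ten between +0.7 kcal/mol and +2.7 kcal/mol; this step, one of those counted, lies over that span.

For a further step of this class, add 1.5 kcal/mol to the value at B3LYP-D3(BJ)/def2-SVP, and the result estimates its reaction energy at ωB97M-V/def2-TZVP; the margin is 1.2 kcal/mol (how far the span above reaches from its median); such a margin covers the move from one level to the other and says nothing of the error left at the second.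

This step by the rule: -10.9 kcal/mol plus 1.5 kcal/mol comes to -9.4 kcal/mol; the calculation at ωB97M-V/def2-TZVP has -7.7 kcal/mol; the difference, 1.7 kcal/mol, is outside the margin.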